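Which bonds have to be made and which broken in `C[BH-:9](C)[O+:6]=[C:8](C)c1ccoc1>>C[B:9](C)[O:6][C@H:8](C)c1ccoc1`? As drawn, from left to right, this step is a hydride shift from boron to carbon in the Lewis adduct of a borane and a carbonyl compound. H9-C8 forms, B9-H9 breaks, and C8-O6 drops to a single bond.

What is the reactant? It is one molecule in which O6 links B9 to C8. B9 has four neighbours, namely two methyl carbons, H9 and O6, and it carries a formal negative charge. O6 carries a formal positive charge and is double-bonded to C8.

What sits at C8 in the reactant? Besides O6, C8 bears a methyl group and a furan ring. This ring has five members, one of them an oxygen atom, and it is joined to C8 through a ring carbon that is not bonded to that oxygen.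

What is the product? It is a borinic ester with no formal charges as drawn. B9 has three neighbours, two methyl carbons and O6, and O6 is singly bonded to B9 and to C8. C8 has four different substituents, the former H9, O6, a methyl group and the furan ring, and it is drawn as a stereocentre with one defined configuration.

The barriers told here are electronic energies, all at B3LYP-D3(BJ)/def2-SVP; barriers are heights above the reactant at its lowest located minimum; the structures are the gas-phase ones throughout, and a solvent model is laid on them in single-point calculations.

This step's barrier is 13.0 kcal/mol in the gas phase and 14.1 kcal/mol in a conductor-like polarizable continuum model of toluene; the shift with the change of medium is +1.1 kcal/mol.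

Looking at all 257 counted steps of this class, the median of the shifts is +1.5 kcal/mol, and +1.1 kcal/mol to +1.9 kcal/mol is the span of eight in ten; this step, itself counted, lies at the lower edge of that span.

For a further step that belongs to this class, the class's rule gives that step's barrier in the conductor-like model of toluene as the one in the gas phase plus 1.5 kcal/mol, in most cases within 0.4 kcal/mol (so far does the span reach from its median); the margin is on the shift alone, not on how true the continuum model is.

This step's barrier by the rule is 13.0 kcal/mol plus 1.5 kcal/mol, which is 14.5 kcal/mol; the barrier computed in the conductor-like model of toluene is 14.1 kcal/mol, and that leaves 0.4 kcal/mol, inside the margin; with nothing added the gap would be 1.1 kcal/mol.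

How often such an estimate holds was counted on some computed cases of the class; for further cases it may hold less often.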